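`NC(=O)[N:5]1C[CH2:7]1`

Two bonds carry this step: C7-H7 breaks and N5-H7 forms. In the reactant `NC(=O)[N:5]1C[CH2:7]1` the nitrogen N5 and the carbon C7 are direct neighbours in a three-membered ring, and N5 also bears the carbonyl carbon of an amide group. H7 begins on C7 and ends on N5, the atom next door. The product `NC(=O)[NH+:5]1C[CH-:7]1` keeps the three-membered ring as drawn, but its formal charges differ: N5 now has four bonds and a positive charge, while C7 has given up its hydrogen and holds a negative charge. The whole change reads `NC(=O)[N:5]1C[CH2:7]1>>NC(=O)[NH+:5]1C[CH-:7]1`. Nothing else in the drawn skeleton is altered; the amide group and the second ring carbon appear alike on both sides of the arrow.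

Two questions arise from these structures. How high is the saddle point that H7 must pass on its way from C7 to N5? How far above the neutral reactant does the charge-separated product lie? A convention is needed at this point: unless something else is named, an energy here is an electronic energy at B3LYP-D3(BJ)/def2-SVP in the gas phase, and a barrier is counted from the minimum at the reactant end of the path. The saddle point and the minima on both sides were optimised at that level, and every other level enters as a single-point energy on those structures.

For the passage of H7 the geometry's own level yields a 70.0 kcal/mol barrier in electronic energy above the minimum at the reactant end of the path at B3LYP-D3(BJ)/def2-SVP in the gas phase. The product end of the path is reached with a 58.8 kcal/mol reaction energy in electronic energy between the minima at the two ends of the path at B3LYP-D3(BJ)/def2-SVP in the gas phase.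

How does each number depend on the level chosen? The nearest in name keeps the basis set and omits the dispersion term. Here the calculation finds a 70.5 kcal/mol barrier in electronic energy above the minimum at the reactant end of the path at B3LYP/def2-SVP//B3LYP-D3(BJ)/def2-SVP in the gas phase, and set against B3LYP-D3(BJ)/def2-SVP, B3LYP/def2-SVP//B3LYP-D3(BJ)/def2-SVP moves the barrier, counted from the minimum at the reactant end of the path, by 0.5 kcal/mol, which counts as about the same, both in electronic energy in the gas phase. The energy of the step is then a 59.3 kcal/mol reaction energy in electronic energy between the minima at the two ends of the path at B3LYP/def2-SVP//B3LYP-D3(BJ)/def2-SVP in the gas phase.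

Next comes a level that differs in both its parts. It returns a 72.0 kcal/mol barrier in electronic energy above the minimum at the reactant end of the path at M06-2X/def2-TZVP//B3LYP-D3(BJ)/def2-SVP in the gas phase. In comparison, set against B3LYP-D3(BJ)/def2-SVP, M06-2X/def2-TZVP//B3LYP-D3(BJ)/def2-SVP raises the barrier, counted from the minimum at the reactant end of the path, by 2.1 kcal/mol, both in electronic energy in the gas phase. Between the two minima this level places a 58.9 kcal/mol reaction energy in electronic energy between the minima at the two ends of the path at M06-2X/def2-TZVP//B3LYP-D3(BJ)/def2-SVP in the gas phase.

The remaining level shares the basis set of the one before. The computed result is a 69.7 kcal/mol barrier in electronic energy above the minimum at the reactant end of the path at ωB97M-V/def2-TZVP//B3LYP-D3(BJ)/def2-SVP in the gas phase, accompanied by a 57.1 kcal/mol reaction energy in electronic energy between the minima at the two ends of the path at ωB97M-V/def2-TZVP//B3LYP-D3(BJ)/def2-SVP in the gas phase. As for the shift, set against B3LYP-D3(BJ)/def2-SVP, ωB97M-V/def2-TZVP//B3LYP-D3(BJ)/def2-SVP moves the barrier, counted from the minimum at the reactant end of the path, by 0.3 kcal/mol, which counts as about the same, both in electronic energy in the gas phase.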